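I begin at the reactant end of the path, where every bond is still as drawn on the left. I write the step down: `C[C:6]([CH3:9])=[CH:2][C-:7](C)[N+:10]#[C:8]c1ccc(F)cc1>>C[C:6](=[CH2:9])/[CH:2]=[C:7](C)\[N:10]=[CH:8]\c1ccc(F)cc1`. The step drawn here, read from left to right, is a [1,6] shift of hydrogen from a methyl group, cis to the dipole on the far carbon of the vinyl group, to the nitrile carbon of a C-vinyl nitrile ylide, giving a 2-azatriene.

I read the left side atom by atom. C7 carries the formal negative charge and one methyl group. N10 carries the formal positive charge and is bonded to C7. A triple bond joins N10 to C8, and C8 bears the fluorophenyl ring. C7 is also bonded to C2. C2 is a vinyl carbon with one hydrogen, and it is double-bonded to C6. C6 bears two methyl groups, and one of them is C9. H9 is one of the three hydrogens on C9.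

Now the right side. The former H9 stands on C8, and a double bond joins N10 to C8. So I commit: H9-C9 breaks and H9-C8 forms. One bond forms and one breaks. C9-C6 rises to a double bond. C2-C7 rises to a double bond. C6-C2 drops to a single bond. The formal charges are gone on the right. The chain from C9 to C8 runs through C6, C2, C7 and N10, six atoms in all, and H9 moves from one end of that chain to the other. The fluorophenyl ring stays as drawn on both sides. So does the methyl group on C7.

Two things stay open for me: the place of the transition state and the height of the climb. I need energies and bond orders now. The level is B3LYP-D3(BJ)/def2-SVP in the gas phase, the energies are given in electronic energy and a barrier is counted from the minimum at the reactant end of the path, unless something else is named. Bond orders are Wiberg bond orders in the IAO basis.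

I fix my eyes on H9, between C9 and C8. At 49% of the stretch of the path in which the bonds change, the electronic energy at B3LYP-D3(BJ)/def2-SVP in the gas phase is 7.7 kcal/mol above the minimum at the reactant end of the path, with H9-C8 at 1.70 Å (bond order 0.16), H9-C9 at 1.15 Å (0.77).

Where does the transition state lie? 64% of the stretch of the path in which the bonds change lies before the transition state. Where does it stand in bond order? At the transition state the two forming and breaking bonds stand, on average, at 43% of their change in bond order; under 40% counts as early and over 60% as late, so it is central; the per cent of the stretch measures something else, the place on the way. How high is it? The calculation gives a barrier of 10.0 kcal/mol at B3LYP-D3(BJ)/def2-SVP in the gas phase, in electronic energy, above the minimum at the reactant end of the path. Beside it stands a barrier of 14.0 kcal/mol at ωB97M-V/def2-TZVP//B3LYP-D3(BJ)/def2-SVP in the gas phase, in electronic energy, above the minimum at the reactant end of the path.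

I go on along the path and watch H9 between C8 and C9 again. At 74% of the stretch of the path in which the bonds change, the electronic energy at B3LYP-D3(BJ)/def2-SVP in the gas phase is 5.9 kcal/mol above the minimum at the reactant end of the path, with H9-C8 at 1.21 Å (bond order 0.67), H9-C9 at 1.54 Å (0.26). From the point at 74% of that stretch the energy has 25.3 kcal/mol yet to fall to the minimum at the product end of the path. For the whole step I have a -19.4 kcal/mol reaction energy at B3LYP-D3(BJ)/def2-SVP in the gas phase, in electronic energy, between the minima at the two ends of the path.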